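The nitrone `C/[N+:4]([O-:7])=[CH:9]/c1ccccc1Cl` has three atoms in its reacting unit. N4 carries a methyl group and a formal positive charge, and O7, bonded to N4, carries a formal negative charge. C9 is doubly bonded to N4 and bears one hydrogen and an ortho-chlorophenyl ring, with the chlorine on the ring carbon next to the one joined to C9. Its partner `C[C:1]#[C:5]CC#N` is an internal alkyne with a substituent on each end of the triple bond. C1 bears a methyl group and C5 a cyanomethyl arm, which places a methylene carbon between C5 and the cyano group.

Two bonds must form, one from C9 and one from O7, and the alkyne offers two ways of pairing them. On path 2, drawn as `C/[N+:4]([O-:7])=[CH:9]/c1ccccc1Cl.C[C:1]#[C:5]CC#N>>C[N:4]1[O:7][C:1](C)=[C:5](CC#N)[C@@H:9]1c1ccccc1Cl`, C9-C5 forms and O7-C1 forms, giving `CC1=C(CC#N)[C@H](c2ccccc2Cl)N(C)O1`. On path 1, drawn as `C/[N+:4]([O-:7])=[CH:9]/c1ccccc1Cl.C[C:1]#[C:5]CC#N>>C[N:4]1[O:7][C:5](CC#N)=[C:1](C)[C@@H:9]1c1ccccc1Cl`, C9-C1 forms and O7-C5 forms, giving `C[C:1]1=[C:5](CC#N)[O:7][N:4](C)[C@H:9]1c1ccccc1Cl`. In the same step C9-N4 drops to a single bond, and C1-C5 is left as a double bond in the ring. The five atoms N4, O7, C1, C5 and C9 make up the ring of either product. The two products differ in the position of the cyanomethyl arm, which stands on the ring carbon next to C9 in the product of path 2 and on the ring carbon next to O7 in that of path 1.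

The forecaster reasoned that neither substituent would be conjugated with the triple bond. It reasoned that the cyanomethyl group would pull inductively through one saturated carbon, and that C5 would be a little poorer in electrons than C1, a ranking that is probably mistaken, as such a pull tends to polarise the triple bond towards C5 and leave C1 the poorer. The forecaster argued that the nitrone oxygen would act as the nucleophilic end and would seek the supposedly poorer C5. It argued that pairing C9 with C1 would spare the aryl ring the larger cyanomethyl arm. The forecaster expected that path 1 would have the lower barrier, and that a definite gap would separate it from path 2.

What follows is electronic energy at ωB97M-V/def2-TZVP on geometries from B3LYP-D3(BJ)/def2-SVP in the gas phase, with each barrier counted from the separated molecules, wherever nothing else is named. The blind forecast that path 1 would have the lower barrier does not hold: the barrier in electronic energy above the separated molecules at ωB97M-V/def2-TZVP//B3LYP-D3(BJ)/def2-SVP in the gas phase on path 1, 14.0 kcal/mol, is higher than that on path 2, 12.6 kcal/mol. On the size of the gap, the blind forecast of 1.5 kcal/mol for the gap by which path 1 would lie below the other, both barriers taken in electronic energy above the separated molecules at ωB97M-V/def2-TZVP//B3LYP-D3(BJ)/def2-SVP in the gas phase, came out 2.9 kcal/mol too large.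

The transition states come next, and at each of them the reacting atoms form a ring of five atoms. By bond order is meant the Wiberg bond order in the IAO basis, by charge the IAO charge, at B3LYP-D3(BJ)/def2-SVP. How far have the new bonds come on path 2? In the optimised structure, C9-C5 stands at 34% of its change in bond order at the transition state of path 2, and O7-C1 stands at 32% of its change in bond order. The same question put to path 1 brings this reply: C9-C1 stands at 33% of its change in bond order at the transition state of path 1, and O7-C5 stands at 34% of its change in bond order. Placed along the reaction coordinate, the transition state is early in both paths.

With both saddle points described, the two paths can be compared directly. Of the two, path 2 is favoured over path 1, of the paths computed, and the barrier in electronic energy above the separated molecules at ωB97M-V/def2-TZVP//B3LYP-D3(BJ)/def2-SVP in the gas phase of path 1 lies 1.4 kcal/mol above that of path 2.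

What do the charges show at these structures? The two paths are about the same in the charge on C9 and the charge on O7, all at the transition state. The alkyne carbons remain to be examined. On path 2, where C5 meets C9 and C1 meets O7, the calculation has C5 with a charge of -0.12 e at the transition state of path 2 and C1 with a charge of 0.04 e. On path 1, where C1 meets C9 and C5 meets O7, the pairing of atoms is reversed, and the calculation has C1 with a charge of -0.08 e at the transition state of path 1 and C5 with a charge of 0.00 e.

Turning from the saddle points to the two ring products, the reaction energy in electronic energy between the separate, relaxed molecules of the two sides at ωB97M-V/def2-TZVP//B3LYP-D3(BJ)/def2-SVP in the gas phase on path 2, -51.6 kcal/mol, is lower than that on path 1, -49.0 kcal/mol. For the reader who wishes to weigh the gap against the method, the barrier in electronic energy above the separated molecules at B3LYP-D3(BJ)/def2-SVP in the gas phase on path 2, 7.9 kcal/mol, is lower than that on path 1, 9.3 kcal/mol.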